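`COC(=O)c1ccc([CH2:9][S:1][S@@:6](C)=[O:4])cc1`

The ring of atoms in which the bonds change has five members at the saddle point, C9, S1, S6, O4 and H9, and it belongs to the reaction `COC(=O)c1ccc([CH2:9][S:1][S@@:6](C)=[O:4])cc1>>COC(=O)c1ccc([CH:9]=[S:1])cc1.C[S:6][OH:4]`. The step drawn here, read from left to right, is a syn elimination of a thiosulfinate over five centres, giving a thiocarbonyl compound and a sulfenic acid. The reactant, `COC(=O)c1ccc([CH2:9][S:1][S@@:6](C)=[O:4])cc1`, is built on a benzene ring with two groups para to each other: a methyl ester and the methylene carbon C9. C9 bears two hydrogens, one of them H9, and a single bond to S1. S1 is a divalent sulfur whose second bond runs to S6. S6 is the one stereocentre of the reactant; it bears S1, a methyl group and O4, the oxygen being drawn with a double bond to sulfur and with no formal charge on either atom. H9 is the atom that changes partners: the H9-C9 bond breaks and the H9-O4 bond forms. The S1-S6 bond breaks in the same step, and with it the reactant comes apart into two molecules. C9-S1 rises to a double bond in the thiocarbonyl compound `COC(=O)c1ccc([CH:9]=[S:1])cc1`, whose C9 now bears one hydrogen and the benzene ring, while S1 is a terminal sulfur bound to C9 alone. S6-O4 drops to a single bond in the sulfenic acid `C[S:6][OH:4]`, where O4 now bears the former H9 and S6, bearing the methyl group and O4, is no longer a stereocentre. B3LYP-D3(BJ)/def2-SVP for energies, geometries and harmonic frequencies alike, an ideal gas at 298.15 K and 1 atm; in this class one molecule passes through the saddle point, and barriers count from the reactant at its lowest located minimum. To the electronic barrier are added the changes in zero-point energy and thermal enthalpy and the entropy term, which is minus the temperature times the change in entropy. In electronic energy the barrier is 14.9 kcal/mol, in free energy 11.2 kcal/mol: this step's correction comes to -3.7 kcal/mol. Counted over 32 of the class's steps, the correction has a median of -3.3 kcal/mol; the middle four fifths reach from -3.8 kcal/mol to -2.8 kcal/mol; the step told here lies inside that range. With only the electronic barrier of a further step in hand: take off 3.3 kcal/mol, keep 0.5 kcal/mol as margin; at least four of five counted steps lay inside. What the median correction gives here, 11.6 kcal/mol, misses the computed 11.2 kcal/mol by 0.4 kcal/mol: inside the margin. The def2-SVP basis is too small for the bonds of oxidised sulfur. This step's electronic barrier is better taken from ωB97M-V/def2-TZVP, which on the same geometries gives 25.4 kcal/mol.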